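How do I read this ring closure from its structures, and what do I allow for in its barrier?

Start with the groups on the drawing, `C[C:2]#[N+:7][CH-:9]/[C:5](C)=[N:4]/C1CC1>>C[c:2]1[n:7][cH:9][c:5](C)[n:4]1C1CC1`: one methyl group sits on C2, a second methyl group sits on C5, a cyclopropyl group sits on N4, and C9 carries a single hydrogen. As drawn, from left to right, this step is a ring closure of a C-imidoyl nitrile ylide to an imidazole.

Now walk along the chain of the reactant. C2 stands at one end, joined by a triple bond to N7. N7 carries the formal positive charge and is joined to C9, which carries the formal negative charge. C9 is joined by a single bond to C5, and C5 is joined by a double bond to N4, the other end of the chain. The chain therefore runs over five atoms, C2, N7, C9, C5 and N4, and its two ends are unconnected as drawn.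

Which bonds change? C2-N4 forms between the two ends, and it is the one new bond. Nothing is drawn as breaking. Three bonds stay in place and change their order. In a drawing of the ring with alternating bonds, C2-N7 drops to a double bond, C9-C5 rises to a double bond, and C5-N4 drops to a single bond.

What is new in the product is the five-membered ring of the imidazole, which carries no formal charge. N4 now bears three single bonds, and C2 stands between the two nitrogens.

Gas phase, electronic energies, barriers from the reactant at its lowest located minimum; the geometries come from B3LYP-D3(BJ)/def2-SVP. 3.6 kcal/mol at B3LYP/def2-SVP, 2.2 kcal/mol at B3LYP-D3(BJ)/def2-SVP: this step's barrier moves by -1.4 kcal/mol between the two. Of its class 40 steps are computed alike: for them that move has a median of -0.9 kcal/mol, and eight of ten lie between -1.3 kcal/mol and 0.0 kcal/mol: this step lies under the lower end of that span. Add the class's median to a barrier at B3LYP/def2-SVP: in eight of ten or more of these steps the sum lay within 0.9 kcal/mol of the barrier at B3LYP-D3(BJ)/def2-SVP; on a next step of the class allow for as much. This step's own sum, 2.7 kcal/mol, misses its barrier at B3LYP-D3(BJ)/def2-SVP by 0.5 kcal/mol: within the allowance; that allowance is the span's longer side: a step can lie beyond the nearer end of the span and within the allowance; without the median added the miss is 1.4 kcal/mol; this step is itself among the 40 steps counted.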